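Look at the board with me and begin with the groups that sit on the reacting atoms: `CC(=O)[C:7]#[N+:8][O-:6].CC(C)/[CH:9]=[CH:4]/[N+](=O)[O-]>>CC(=O)[C:7]1=[N:8][O:6][C@@H:4]([N+](=O)[O-])[C@@H:9]1C(C)C`. What stands on C7? An acetyl group, whose carbonyl carbon is bonded directly to C7, and C7 is tied to N8 by a triple bond. N8 carries the formal plus charge, and O6, at the end of the chain, carries the formal minus charge. So you have a nitrile oxide: a run of three atoms, C7, N8 and O6, with a carbon at one end and an oxygen at the other.

Now the right-hand partner. C9 and C4 share a double bond, and each of them carries one hydrogen. C9 bears the isopropyl group. C4 bears the nitro group, whose nitrogen is bonded directly to C4.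

What has to happen to get from the left side to the right? Read the product. C7 is now bonded to C9, and O6 is now bonded to C4, so two new bonds join the ends of the three-atom run to the two alkene carbons. C9-C4 drops to a single bond. C7-N8 is drawn as a double bond in the product, and N8 and O6 carry no formal charge there. N8-O6 is drawn as a single bond on both sides.

The product as drawn has a ring of five atoms: C7, N8, O6, C4 and C9. Where do the groups end up on that ring? The acetyl group stands on C7, the isopropyl group on C9 and the nitro group on C4, the carbon bonded to O6. C4 and C9 are drawn as stereocentres.

All of this is one step, with one saddle point between the partners and the product. At that transition state the reacting atoms form a ring of five atoms. How high is the pass?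

Energies are electronic, at B3LYP-D3(BJ)/def2-SVP; the barrier is counted from the complex of the two partners; each number in a solvent rests on single points at the gas-phase geometries and is set against the gas phase; 0.5 kcal/mol or less counts as about the same. For this step, the calculation gives a barrier of 14.9 kcal/mol in the gas phase. Acetonitrile lowers the barrier by 1.8 kcal/mol in the conductor-like model and lowers it by 1.8 kcal/mol in SMD. Toluene lowers the barrier by 0.9 kcal/mol in the conductor-like model and lowers it by 0.6 kcal/mol in SMD. Acetonitrile leaves the barrier 0.9 kcal/mol below where toluene leaves it, both in the conductor-like model. Charges are IAO charges. The labelled atoms are C7, N8 and O6 of the nitrile oxide and C9 and C4 of the alkene, and at them C7-C9 and O6-C4 form, C9-C4 drops to a single bond and C7-N8 goes from a triple to a double bond as drawn. The labelled atoms bear 0.22 e less charge, whatever its sign, at the transition state than at the reactant end of the path. Of every 100 steps computed alike whose labelled atoms bear over 0.10 e less charge, signs aside, at the transition state, acetonitrile in the conductor-like model lowers the barrier in 31, leaves it about the same in 36 and raises it in 33: this step is one of the 31 with the lower barrier; in SMD acetonitrile lowers this step's barrier.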